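Bonds to sort out in `C[c:9]1[n:2][n:7](-c2cccc(-c3ccco3)c2)[c:1](=O)[o:4]1>>C[C:9]#[N+:2][N-:7]c1cccc(-c2ccco2)c1.O=[C:1]=[O:4]`: C9-O4 and N7-C1 break, and no new bond forms between atoms that were apart. The reactant is a single molecule built on a five-membered ring; going round it gives C9, N2, N7, C1, O4, then back to C9. C9 carries a methyl group and is drawn double-bonded to N2. N2 has no substituent. N7 carries a phenyl ring, and the meta position of that phenyl ring holds a furan ring, attached through the carbon next to the furan oxygen. C1 is a carbonyl carbon, with its exocyclic oxygen, and it sits between N7 and O4.

The ring is gone at the product end, and two molecules come out. One is carbon dioxide, made of C1, O4 and the carbonyl oxygen, in which C1-O4 rises to a double bond. The other is an open chain in which C9-N2 rises to a triple bond, N2 now bears a formal positive charge and N7 a formal negative charge.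

The numbers of 33 reactions of our own computing, each, as drawn, a loss of carbon dioxide from a 1,3,4-oxadiazol-2(3H)-one to a nitrile imine, stand together on a card (a summary in numbers, counted over reactions of one class) of this reaction's class; these reactions all start from a 1,3,4-oxadiazol-2(3H)-one with a methyl, phenyl or pentafluorophenyl group at position 5 and a carbon-bound group on the nitrogen at position 3. Measured from the minimum at the reactant end of the path, every barrier here is an electronic energy at ωB97M-V/def2-TZVP//B3LYP-D3(BJ)/def2-SVP in the gas phase. Eight of ten barriers of the card lie between 57.3 kcal/mol and 60.1 kcal/mol; the median is 59.2 kcal/mol. How far the median of the others carries as an estimate, the members show: left out in turn and given it, they are missed by 0.9 kcal/mol on the mean; for 88% of them it lies within two kcal/mol. This reaction's own estimate, made without it, is 59.1 kcal/mol. Calculated, this reaction's barrier is 59.7 kcal/mol. The range of eight in ten of the card's barriers has this one inside it. At 0.6 kcal/mol too low, the estimate's miss is smaller than the card's mean error of 0.9 kcal/mol. At the saddle point, for C9-O4 the card's middle eight tenths run from 2.27 Å to 2.46 Å, the card's estimate is 2.30 Å, the calculated length 2.31 Å; for N7-C1 the card's middle eight tenths run from 1.66 Å to 1.78 Å, the card's estimate is 1.76 Å, the calculated length 1.76 Å.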